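We start at the board from the frontier orbitals of the two molecules in this step, `CC[C:6]#[N+:1][N-:9]C.Fc1cc(F)cc([C:2]#[N:4])c1>>CC[c:6]1[n:1][n:9](C)[c:2](-c2cc(F)cc(F)c2)[n:4]1`. Partner A is `CC[C:6]#[N+:1][N-:9]C`, which bears N1, C6 and N9, and partner B is `[N:4]#[C:2]c1cc(F)cc(F)c1`, which bears C2 and N4. Partner A brings the HOMO of partner A at -5.7 eV at B3LYP-D3(BJ)/def2-SVP and the LUMO of partner A at -0.2 eV at B3LYP-D3(BJ)/def2-SVP. Partner B brings the HOMO of partner B at -7.7 eV at B3LYP-D3(BJ)/def2-SVP and the LUMO of partner B at -2.1 eV at B3LYP-D3(BJ)/def2-SVP. Two pairings of a filled with an empty orbital are open to us: which of them lies closer? The gap from the HOMO of partner B to the LUMO of partner A at B3LYP-D3(BJ)/def2-SVP, 7.5 eV, is larger than the gap from the HOMO of partner A to the LUMO of partner B at B3LYP-D3(BJ)/def2-SVP, 3.6 eV.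

The step drawn here, read from left to right, is a 1,3-dipolar cycloaddition of a nitrile imine to a cyano group.

Let us now read the drawing atom by atom. In partner A, N1 stands in the middle of the chain, joined to C6 and N9; C6 carries the ethyl group and N9 carries the methyl group. In partner B, C2 carries the ring with its two fluorine atoms and N4 is the terminal nitrogen of the cyano group. Two bonds form: C6-N4 and N9-C2. The product as drawn holds a five-membered ring with three nitrogen atoms. How many stages does the path have? The path runs in one stage.

How long are the new bonds at the saddle point? The saddle point, which has a single imaginary frequency of 295i cm-1, places C6-N4 at 2.21 Å and N9-C2 at 2.27 Å at the transition state. The other end of the path has C6-N4 at 1.36 Å at the product end of the path and N9-C2 at 1.37 Å. Before we turn to bond orders, a word on the terms: bond orders are Wiberg bond orders in the IAO basis and charges are IAO charges. How far has each new bond come? The optimised structure has a C6-N4 bond order of 0.22 at the transition state and an N9-C2 bond order of 0.22. At the transition state, N9-C2 and C6-N4 are about equally far along. The two forming bonds have made 17% of their change in bond order on average at the transition state, and this is an early transition state. What of the two bonds drawn triple in the partners? The same structure has a C6-N1 bond order of 2.14 at the transition state and an N4-C2 bond order of 2.59.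

Which partner hands over charge on the way to this point? Partner A has given up 0.12 e of charge at the transition state, and partner B has taken up 0.12 e of charge at the transition state.

What does it cost to bend each partner into shape? For this we need energies: energies are given in electronic energy at B3LYP-D3(BJ)/def2-SVP in the gas phase and a barrier is counted from the separated molecules, unless something else is named. The electronic distortion energy of partner B at B3LYP-D3(BJ)/def2-SVP in the gas phase, 5.3 kcal/mol, is smaller than that of partner A, 13.2 kcal/mol. The contact between the two brings an electronic interaction energy of -17.9 kcal/mol between the two distorted partners at the transition state at B3LYP-D3(BJ)/def2-SVP in the gas phase. How high is the climb, then? The 13.2 kcal/mol of electronic energy to distort partner A, the 5.3 kcal/mol of electronic energy to distort partner B and the electronic interaction energy of -17.9 kcal/mol between them add up to the barrier of 0.6 kcal/mol in electronic energy above the separated molecules at B3LYP-D3(BJ)/def2-SVP in the gas phase. The two partners also form a complex, and from there the calculation has a barrier that comes to 10.9 kcal/mol above the complex of the two partners, in electronic energy at B3LYP-D3(BJ)/def2-SVP in the gas phase. Counted from the complex of the two partners the barrier in electronic energy at B3LYP-D3(BJ)/def2-SVP in the gas phase is 10.3 kcal/mol higher than counted from the separated molecules. Keep basis-set superposition in mind: with a double-zeta basis, partners that sit close use each other's basis functions, so the complex and the saddle point both come out a few kcal/mol too low relative to the separated molecules. Where does the step end? The calculation arrives at a reaction energy that comes to -86.7 kcal/mol between the separate, relaxed molecules of the two sides, in electronic energy at B3LYP-D3(BJ)/def2-SVP in the gas phase.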